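`Cc1ccc([C:9]#[N+:5][CH2-:6])cc1.c1coc([C:8]#[N:2])n1`

Student: What does putting 4-methylphenyl in place of isopropyl on C9 do to the barrier and to the two new bonds at the transition state?

Tutor: Let us begin with the drawing and take it slowly. The 4-methylphenyl member runs as `Cc1ccc([C:9]#[N+:5][CH2-:6])cc1.c1coc([C:8]#[N:2])n1>>Cc1ccc([C:9]2=[N:5][CH2:6][N:2]=[C:8]2c2ncco2)cc1`. Its reagent is `[CH2-:6][N+:5]#[C:9]c1ccc(C)cc1`, the isopropyl member has `[CH2-:6][N+:5]#[C:9]C(C)C` in its place, and the partner, `[N:2]#[C:8]c1ncco1`, is the same in both. In each reagent, C6 carries the formal negative charge and N5 the positive one. Now read across the arrow. Two bonds form in the same step, C9-C8 and C6-N2, and both C8-N2 and C9-N5, drawn triple on the left, are drawn double on the right. The product `Cc1ccc(C2=NCN=C2c2ncco2)cc1` holds a new five-membered ring.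

The group that varies sits directly on C9, an atom that gains a bond. Nothing else differs between the two reactions. That leaves three questions open. How high is each barrier? How long is each new bond at the transition state? Which reacting atoms carry a different charge?

Before any barrier, a word on how they are counted: unless something else is named, barriers are counted from the separated molecules and given in electronic energy, in the gas phase, at ωB97M-V/def2-TZVP//B3LYP-D3(BJ)/def2-SVP. In the calculation, going from the isopropyl member to the 4-methylphenyl member raises the barrier in electronic energy above the separated molecules at ωB97M-V/def2-TZVP//B3LYP-D3(BJ)/def2-SVP in the gas phase by 2.9 kcal/mol, from 0.4 kcal/mol to 3.3 kcal/mol.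

Now look at each transition state in turn, with its distances and charges. For those, by bond order is meant the Wiberg bond order in the IAO basis, by charge the IAO charge, at B3LYP-D3(BJ)/def2-SVP. The transition state is early in both members.

The group stands on C9. The bond to ask about next is C9-C8. Among the computed distances, C9-C8 at the transition state of the isopropyl member, 2.27 Å, is longer than that bond at the transition state of the 4-methylphenyl member, 2.23 Å.

Then take C6-N2, the bond at the other end of the reagent, where the methylene end meets N2. C6-N2 at the transition state of the 4-methylphenyl member, 2.42 Å, is shorter than that bond at the transition state of the isopropyl member, 2.63 Å.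

Charges on the reacting atoms come next. The two members are about the same in the charge on C9, the charge on C8 and the charge on N2, all at the transition state. That leaves C6, and there the charge on C6 at the transition state of the 4-methylphenyl member, -0.16 e, is more positive than that at the transition state of the isopropyl member, -0.19 e.

Where does each member end up once the ring has closed? For the finished step, the reaction energy in electronic energy between the separate, relaxed molecules of the two sides at ωB97M-V/def2-TZVP//B3LYP-D3(BJ)/def2-SVP in the gas phase for the isopropyl member, -73.6 kcal/mol, is lower than that for the 4-methylphenyl member, -67.5 kcal/mol.

A second pair of barrier values stands beside the first: the barrier in electronic energy above the separated molecules at B3LYP-D3(BJ)/def2-SVP in the gas phase for the 4-methylphenyl member, 1.0 kcal/mol, is higher than that for the isopropyl member, -2.7 kcal/mol.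

Which distance at the transition state goes along with the barrier in this pair?

In this pair the lower barrier in electronic energy above the separated molecules at ωB97M-V/def2-TZVP//B3LYP-D3(BJ)/def2-SVP in the gas phase goes with the longer C6-N2 distance at the transition state.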